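In `C[O:2][C:4](=[O:3])/[C:8](N)=[CH:6]\O` the methoxy oxygen O2 is bonded to the ester carbon C4, which also carries the carbonyl oxygen O3. C4 is joined to C8, the carbon that bears the amino group, and C8 is doubly bonded to C6, which carries a hydrogen and a hydroxyl group. In the product `C[O:2][C@H:6](O)[C:8](N)=[C:4]=[O:3]` the methoxy group sits on C6, now a saturated carbon with both a hydroxyl and a methoxy substituent, and C4 is the central carbon of a ketene unit. Read off the drawings, C6-O2 forms and C4-O2 breaks. C8-C6 drops to a single bond, and C4-C8 rises to a double bond. The atoms O2, C4, C8 and C6 make up the ring of four atoms through which the shift passes.

From the structures alone, the forecaster reasoned that a four-membered cyclic arrangement with poor orbital overlap should give a high barrier. It reasoned that the amino and hydroxyl groups push electron density toward the ester in the reactant (a mistake for the amino group, which donates toward C6; only the hydroxyl is conjugated through to the ester), and that giving up this conjugation for a reactive cumulene should make the step costly in energy. The forecaster thought that the hydroxyl group on C6 makes this carbon a poor acceptor for the incoming oxygen, so the new bond was expected to develop only late. On the timing, the forecaster argued that the acyl carbon could shed the alkoxy group while the growing ketene and the nitrogen absorb the shift of charge (probably a mistake for the nitrogen, which, unlike the hydroxyl on C6, is not placed to share that charge by resonance), whereas attack at C6 was expected to come afterwards. No intermediate was expected; the forecaster pictured a single passage over one saddle.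

Two conventions are needed to follow the path. For the energies, barriers are counted from the minimum at the reactant end of the path; unless something else is named they are given in electronic energy, in the gas phase, at B3LYP-D3(BJ)/def2-SVP. For the bonds, by bond order is meant the Wiberg bond order in the IAO basis.

The place to look at the reactant end is the distance of O2 from its two carbon partners. There, 2% into the stretch of the path in which the bonds change, the electronic energy at B3LYP-D3(BJ)/def2-SVP in the gas phase stands at 43.9 kcal/mol above the minimum at the reactant end of the path; C6-O2 is 2.36 Å long (bond order 0.04), C4-O2 is 1.41 Å long (0.91).

The next question is where the top of the path lies. The calculation finds that the transition state comes at 28% of the stretch of the path in which the bonds change. On the position of the saddle: the blind forecast that the transition state would be late does not hold: judged by how far the bond changes have come, the transition state is early.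

How high is that top? The calculation gives a barrier of 62.5 kcal/mol in electronic energy above the minimum at the reactant end of the path at B3LYP-D3(BJ)/def2-SVP in the gas phase. For the same climb the calculation also gives a barrier of 61.1 kcal/mol in electronic energy above the minimum at the reactant end of the path at ωB97M-V/def2-TZVP//B3LYP-D3(BJ)/def2-SVP in the gas phase. On the height: the blind forecast of 50.0 kcal/mol for the barrier in electronic energy above the minimum at the reactant end of the path at B3LYP-D3(BJ)/def2-SVP in the gas phase was 12.5 kcal/mol too low.

What of the sequence of the two bonds to O2? The calculation places their midpoints as follows: C6-O2 reaches half of its change at 39% of the stretch of the path in which the bonds change, and C4-O2 reaches half of its change at 51% of that stretch. On the sequence: the blind forecast that C4-O2 would change before C6-O2 along the path has the numbers leaning against it: they put C6-O2 ahead, though not by enough on every measure for a firm call. On the shape of the path: the forecast that the path would run in one stage holds: along the path the bonds change in one stage.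

It remains to see where O2 stands at the product end of the stretch, again relative to C6 and C4. There, 99% into the stretch of the path in which the bonds change, the electronic energy at B3LYP-D3(BJ)/def2-SVP in the gas phase stands at 40.5 kcal/mol above the minimum at the reactant end of the path; C6-O2 is 1.43 Å long (bond order 0.90), C4-O2 is 2.32 Å long (0.07).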